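`CC(=O)OC[C:5]1=[CH:1][CH:9]=[CH:2][C@@H:7]1[SiH3:3]>>CC(=O)OC[C:5]1([SiH3:3])[CH:1]=[CH:9][CH:2]=[CH:7]1`

`F[C:5]1=[CH:1][CH:9]=[CH:2][C@H:7]1[SiH3:3]>>F[C:5]1([SiH3:3])[CH:1]=[CH:9][CH:2]=[CH:7]1`

Taken from left to right as drawn, the one reaction is a [1,5]-sigmatropic shift of a silyl group around a cyclopentadiene ring and so is the other.

In both reactions one five-membered carbon ring bears one silyl group on each side of the arrow. On the left-hand side, the acetoxymethyl member and the fluoro member alike have the silicon Si3 on C7, a ring carbon that also carries a hydrogen, and C7 is bonded to C5, a ring carbon with a double bond to C1. On the right-hand side of each, Si3 stands on C5, which now has four single bonds, and C7 is a ring carbon with its hydrogen and a double bond to C2. Si3-C5 forms and Si3-C7 breaks. C5-C1 drops to a single bond, C9-C2 drops to a single bond, C1-C9 rises to a double bond and C7-C2 rises to a double bond. The one group that is changed stands on C5: the acetoxymethyl member has an acetoxymethyl group there, joined through its methylene carbon, and the fluoro member has a fluorine atom. On both sides of the arrow this group sits directly on C5, an atom whose bonds change. On the left-hand side it is next to C7, the atom that holds Si3; on the right-hand side it shares C5 with Si3.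

A difference of 1.0 kcal/mol or less is too close to call; above that, the lower reaction energy is the more negative or less positive one; right-hand side less left-hand side, taken between the reactant and the product, each at its lowest located minimum: that is either member's reaction energy; the four numbers rest on the structures optimised in the gas phase; the reaction energies compared are electronic ones, from the single level B3LYP-D3(BJ)/def2-SVP.

The acetoxymethyl member has a reaction energy of 3.7 kcal/mol in the gas phase, the fluoro member one of 9.3 kcal/mol: a difference of 5.6 kcal/mol, and the acetoxymethyl member lies lower.

The reaction energies in a conductor-like polarizable continuum model of toluene are 3.7 kcal/mol (the acetoxymethyl member) and 9.2 kcal/mol (the fluoro member): the acetoxymethyl member is lower in reaction energy by 5.5 kcal/mol.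

The difference, the fluoro member's reaction energy less the acetoxymethyl member's, is itself a reaction energy: that of a formal exchange, the fluoro member's reaction run forwards and the acetoxymethyl member's run backwards.

The step from the gas phase to the conductor-like model of toluene changes the reaction energy of the acetoxymethyl member by 0.0 kcal/mol and that of the fluoro member by -0.1 kcal/mol; the difference was +5.6 kcal/mol and becomes +5.5 kcal/mol: a change of 0.1 kcal/mol.

In this class, where 127 pairs of 106 reactions are counted, the median sizes are 0.1 kcal/mol for the shift of a reaction energy and 0.2 kcal/mol for the change of a difference; in eight pairs out of ten the change stays at 0.3 kcal/mol or less; for the 108 pairs that can be ranked in the gas phase, the ranking in the conductor-like model of toluene is the same in 105, reversed in none and too close to call in 3; this pair is part of that count.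

For one more pair from the class, the difference in the gas phase serves as the estimate in the conductor-like model of toluene, to within 0.3 kcal/mol eight times out of ten; in 105 of the 108 ranked pairs the lower member stays the same; here the difference is no steadier than a single reaction energy, whose median shift is 0.1 kcal/mol against 0.2 kcal/mol; whether the continuum model is right in itself, these counts do not say.

The rule, applied to this pair, misses by 0.1 kcal/mol, within the 0.3 kcal/mol allowed; and the acetoxymethyl member keeps the lower reaction energy from the gas phase to the conductor-like model of toluene.

How often such an estimate holds was counted on some computed cases of the class; for further cases it may hold less often.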